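Start with what is drawn. The reactant `C=[C:1]=[C:7](C)/[C:9](N)=[N:5]\C` is a short chain. C1 is the middle carbon of an allene: on one side it carries a terminal methylene end, on the other it is double-bonded to C7. C7 bears a methyl group and is joined by a single bond to C9. C9 carries an amino group and is double-bonded to N5, and N5 has a methyl group of its own. The product `C=[C:1]1[N:5](C)[C:9](N)=[C:7]1C` holds a ring of four atoms, made of C1, N5, C9 and C7, with the methylene end still attached to C1 outside the ring.

Four bonds are involved. N5-C1 forms. C7-C1 drops to a single bond. C9-C7 rises to a double bond. C9-N5 drops to a single bond.

What would one expect from the structures alone? The forecaster reasoned that the nitrogen end should attack the middle allene carbon with some polar help, and that this would soften the barrier. It reasoned that building the small ring and twisting the two ends toward each other would push the cost back up. The forecaster thought that the product would be the less stable side and that the new bond would form late, so it expected a transition state like the product. The forecaster pictured the new bond and the shifting double bonds as one continuous motion, so it expected a single rise and fall with no stop on the way.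

Two conventions are needed to follow the path: energies are given in electronic energy at B3LYP-D3(BJ)/def2-SVP in the gas phase, unless something else is named, and a barrier is counted from the minimum at the reactant end of the path, and by bond order is meant the Wiberg bond order in the IAO basis.

Now walk from the reactant end and keep an eye on the gap between the nitrogen and the allene carbon. The calculation finds that at 26% of the stretch of the path in which the bonds change the electronic energy at B3LYP-D3(BJ)/def2-SVP in the gas phase is 37.3 kcal/mol above the minimum at the reactant end of the path, with N5-C1 at 2.27 Å (bond order 0.23).

Where is the top? According to the calculation, the transition state lies at 45% of the stretch of the path in which the bonds change. The calculation gives a barrier of 42.5 kcal/mol in electronic energy above the minimum at the reactant end of the path at B3LYP-D3(BJ)/def2-SVP in the gas phase. Single points on the same geometries give a barrier of 45.0 kcal/mol in electronic energy above the minimum at the reactant end of the path at ωB97M-V/def2-TZVP//B3LYP-D3(BJ)/def2-SVP in the gas phase. On the height of the climb: the blind forecast of 32.0 kcal/mol for the barrier in electronic energy above the minimum at the reactant end of the path at B3LYP-D3(BJ)/def2-SVP in the gas phase came out 10.5 kcal/mol too low.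

On the place of the top along the way: the blind forecast that the transition state would be late does not hold: judged by how far the bond changes have come, the transition state is central.

Next, look at the ring near the product end, where the four atoms are already tied up. The calculation finds that at 95% of the stretch of the path in which the bonds change the electronic energy at B3LYP-D3(BJ)/def2-SVP in the gas phase is 16.4 kcal/mol above the minimum at the reactant end of the path, with N5-C1 at 1.59 Å (bond order 0.91).

What remains is the form of the profile as a whole: the blind forecast that the path would run in one stage holds: the path has a single stage.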